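Given `C[C@H](O[C@H]1CCC[N@@H+:10]([C@@:1](Oc2ccccc2)(OC(C)(C)C)[O-:8])[C@H]1c1ccccc1)c1cc(C(F)(F)F)cc(C(F)(F)F)c1.c1ccc[c:3](=[O:11])[nH:6]1>>c1cccc(c1)[C@H]1[C@@H](O[C@@H](C)c2cc(cc(c2)C(F)(F)F)C(F)(F)F)CCC[N:10]1[C@@:1]([OH:8])(Oc1ccccc1)OC(C)(C)C.[n:6]1[c:3]([OH:11])cccc1`, how high is the barrier, and how long are O8-H6 and H10-O11 in the transition structure?

The forecaster thought that the pyridone would bridge the adduct as a two-point shuttle, with N6 giving H6 to O8 and O11 taking H10 from N10. It reasoned that the charge separation would vanish, and it expected a strongly downhill step. O8 was thought to be by far the most basic site present. The forecaster judged O11 to be only a modest base until the pyridone had given up H6. Both proton shifts should belong to one asynchronous, concerted event. H6 should sit near the midpoint or slightly past it on the side of O8. H10 should stay mostly on N10, with a long contact to O11. The forecaster reasoned that the growing pyridonate character would then pull H10 across. It argued that the large driving force and a preorganised ring of contacts would keep the barrier low. It thought that zero-point loss in the stretching modes would lower it further.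

Let us lay the drawn structures side by side before any number. In kind, the step is a proton relay through 2-pyridone which converts a zwitterionic tetrahedral adduct into the neutral one. In the substrate, N10 carries H10 and a formal positive charge, while O8 on C1 carries a formal negative charge. C1 also bears a phenoxy group and a tert-butoxy group. In the pyridone, H6 stands on N6, and O11 is a carbonyl oxygen joined to C3. In the products, the former H6 stands on O8, the former H10 stands on O11, and neither formal charge remains. Two bonds form, O8-H6 and H10-O11, and two break, N10-H10 and N6-H6. That leaves two questions: how high does the barrier lie, and where do the two moving hydrogens stand?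

For the energies we need one convention: counting starts at the minimum on the reactant side, with gas-phase free energy (low modes after Grimme, at 298 K and 1 atm); at the reactant end the molecules form a single complex. OrbMol v2 (a neural network potential) gave both geometries and energies.

How high, then? The calculation arrives at a barrier of 1.9 kcal/mol. The blind guess of 3.0 kcal/mol for the barrier lies 1.1 kcal/mol over the calculated value. The start is one located arrangement of the partners, in one conformer, which need not be the lowest.

Now H6, which has N6 on one side and O8 on the other. On the nitrogen side, the calculation shows N6-H6 of length 1.05 Å at the reactant end of the path and N6-H6 measuring 1.36 Å in the transition structure. On the oxygen side, it sets O8-H6 measuring 0.99 Å at the product end beside an O8-H6 distance of 1.14 Å at the saddle. The guess of 1.17 Å for O8-H6 is 0.03 Å longer than the calculated value.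

Distances are one description of these bonds, and bond orders are another. Wiberg bond orders come from GFN2-xTB. For H6, the computed structure has an O8-H6 bond order of 0.51 at the saddle point and an N6-H6 bond order of 0.35. Around the two oxygens, the computation returns a C1-O8 bond order of 1.12 and an O11-C3 bond order of 1.38.

That leaves H10, with N10 on one side and O11 on the other. Its two bonds show an N10-H10 bond order of 0.69 and an H10-O11 bond order of 0.19. In distances, the nitrogen side has N10-H10 of length 1.05 Å at the reactant end of the path and N10-H10 measuring 1.10 Å in the transition structure. Setting the two departing hydrogens side by side, N10-H10 at the saddle, 1.10 Å, is shorter than N6-H6, 1.36 Å. On the oxygen side stand H10-O11 measuring 1.00 Å at the end of the path and H10-O11 measuring 1.50 Å at the saddle. The guess of 1.42 Å for H10-O11 is 0.08 Å shorter than the calculated value. The potential approximates ωB97M-V with def2-TZVPD. The energy of the saddle point was lowered by three tenths of a kcal/mol, a correction fitted to DFT on steps of this kind.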